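The ring of `O=[C:3]1[CH:4]=[CH:7][C@H:8]1C1CCCC1` has four members. C3 carries the carbonyl oxygen, and C8, its neighbour in the ring, carries a cyclopentyl group and one hydrogen. So the two ends of the bond at issue differ: one end is a carbonyl carbon and the other a saturated carbon with a substituent. Between them, on the other side of the ring, C4 and C7 each carry one hydrogen and share the double bond.

The step as drawn is `O=[C:3]1[CH:4]=[CH:7][C@H:8]1C1CCCC1>>O=[C:3]=[CH:4]/[CH:7]=[CH:8]/C1CCCC1`. The step drawn here, read from left to right, is an electrocyclic ring opening of a cyclobutenone to a vinylketene.

What has to change? C3-C8 breaks. C3-C4 rises to a double bond, and so does C7-C8, while C4-C7 drops to a single bond. The oxygen and the cyclopentyl group stay on their carbons.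

To follow these bonds along the path, note that by bond order is meant the Wiberg bond order in the IAO basis, by charge the IAO charge, at B3LYP-D3(BJ)/def2-SVP.

How far has the breaking bond stretched at the saddle point? The optimised reactant has C3-C8 at 1.57 Å at the reactant end of the path, and the saddle point has C3-C8 at 2.09 Å at the transition state. That structure has C3-C8 with a bond order of 0.44, and C3-C8 has covered 55% of the way to its product bond order.

What are the three other bonds doing meanwhile, and do they wait for the break? The same structure has C3-C4 with a bond order of 1.33, C7-C8 with a bond order of 1.32 and C4-C7 with a bond order of 1.45. As for the course of the path, along the path the bonds change in one stage, and the transition state is central.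

Does either end of the breaking bond take up charge on the way there? The carbonyl carbon has C3 with a charge of 0.38 e at the reactant end of the path and C3 with a charge of 0.38 e at the transition state. The carbon bearing the cyclopentyl group has C8 with a charge of -0.15 e at the reactant end of the path and C8 with a charge of -0.20 e at the transition state.

How high is the climb to this saddle point? For the energies, barriers are counted from the minimum at the reactant end of the path; unless something else is named they are given in electronic energy, in the gas phase, at ωB97X-D/def2-TZVP//B3LYP-D3(BJ)/def2-SVP. The calculation gives a barrier of 28.2 kcal/mol in electronic energy above the minimum at the reactant end of the path at ωB97X-D/def2-TZVP//B3LYP-D3(BJ)/def2-SVP in the gas phase.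

Does a polar continuum around the molecule shift that figure? In the calculation, going from the gas phase to the SMD (solvation model based on density) continuum model of acetonitrile at B3LYP-D3(BJ)/def2-SVP, in electronic energy, raises the barrier, counted from the reactant at its lowest located minimum, by 1.2 kcal/mol.

And where does the step end, once the open chain has formed? The path closes with a -2.3 kcal/mol reaction energy in electronic energy between the minima at the two ends of the path at ωB97X-D/def2-TZVP//B3LYP-D3(BJ)/def2-SVP in the gas phase.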